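Start with the groups at the reacting atoms, as `CC(=O)O[C:8](=[CH2:9])[CH-:1][N+:2]#[C:6]C>>CC(=O)O[C:8]1=[CH:1][N:2]=[C:6](C)[CH2:9]1` draws them: C8 carries an acetoxy group through its ester oxygen, C6 carries a methyl group, C1 has one hydrogen and C9 has two. As drawn, from left to right, this step is a 1,5-electrocyclisation of a C-vinyl nitrile ylide.

Reactant, for my own reference: `[CH2:9]=[C:8]([CH-:1][N+:2]#[C:6]C)OC(C)=O`. Reading along the chain gives C9, C8, C1, N2, C6, and the methyl group and the acetoxy group are its two branches. C9 is a methylene end, doubly bonded to C8. C8 is singly bonded to C1. C1 is singly bonded to N2, and N2 is triply bonded to C6. Formal charges as drawn: minus on C1, plus on N2, so the molecule is neutral overall. The two chain ends are C9 and C6, and these are the atoms that get joined.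

Now the bond changes, one by one. C6-C9 forms, and it is the one new bond of the step as drawn. C8-C9 drops to a single bond. C1-C8 rises to a double bond. C6-N2 goes from triple as drawn to double. C1-N2 is drawn as a single bond on both sides. The acetoxy group stays whole, and its link to C8 is untouched in the drawing.

The product, `CC(=O)O[C:8]1=[CH:1][N:2]=[C:6](C)[CH2:9]1`, is a five-membered ring with one nitrogen in it and with the formal charges gone. C9 is now a ring methylene between C6 and C8, and each of these two carbons keeps its group.

The geometries come from B3LYP-D3(BJ)/def2-SVP; the barriers, electronic energies in the gas phase, count from the reactant at its lowest located minimum. This step's barrier is 14.0 kcal/mol at B3LYP-D3(BJ)/def2-SVP and 13.8 kcal/mol at B3LYP-D3(BJ)/def2-TZVP: it moves by -0.2 kcal/mol. For that change the class's median is -0.7 kcal/mol over 66 steps computed alike; eight of ten lie between -1.2 kcal/mol and -0.5 kcal/mol; this step lies over the upper end of that span. For a next step of this class computed alike: add the class's median to the barrier at B3LYP-D3(BJ)/def2-SVP and allow for 0.5 kcal/mol: in eight of ten or more of these steps the sum lay that near the barrier at B3LYP-D3(BJ)/def2-TZVP. This step's own sum, 13.3 kcal/mol, misses its barrier at B3LYP-D3(BJ)/def2-TZVP by 0.5 kcal/mol: within the allowance; the allowance is the longer of the span's two sides, so a step beyond the span's nearer end can still lie within the allowance; without the median added the miss is 0.2 kcal/mol; this step is one of the 66 steps counted.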